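How do I read this step from its drawn structures, and what margin belongs on a figure for a further step like it?

The groups on the reacting atoms can be read straight from the drawing: `C/[N+:7]([CH2-:8])=[CH:2]\[C:4](C)=O.N#CC[CH:6]=[CH2:5]>>C[N:7]1[CH2:8][C@H:6](CC#N)[CH2:5][C@@H:2]1[C:4](C)=O`. As drawn, from left to right, this step is a 1,3-dipolar cycloaddition of an azomethine ylide to an alkene.

The azomethine ylide `[CH2-:8]/[N+:7](C)=[CH:2]/[C:4](C)=O` has a formal positive charge on N7 and a formal negative charge on C8, a methylene end. N7 also bears a methyl group and holds C2 by a double bond. C2 carries one hydrogen and the acetyl group, whose carbonyl carbon is C4. The alkene `[CH2:5]=[CH:6]CC#N` has a methylene end, C5, and at its other end C6, which carries one hydrogen and the cyanomethyl group.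

The product `C[C:4](=O)[C@H:2]1[CH2:5][C@@H:6](CC#N)[CH2:8][N:7]1C` is one neutral molecule, a saturated five-membered ring with one nitrogen. On the product side, C2-C5 is a new bond, C8-C6 is a new bond, and C5-C6 drops to a single bond. N7 now has three single bonds, to the methyl carbon, C8 and C2, and neither formal charge remains. C5, a ring methylene, lies between C2 and C6, which are each bonded to four different groups and are drawn with a defined configuration.

All energies are electronic energies in the gas phase; by reaction energy is meant the difference between the separate, relaxed molecules of the two sides; the two levels differ in how the energy is computed, not in the structures: the geometries are those of B3LYP-D3(BJ)/def2-SVP. At B3LYP-D3(BJ)/def2-SVP this step's reaction energy is -55.0 kcal/mol; at ωB97M-V/def2-TZVP it is -61.8 kcal/mol: the reaction energy shifts by -6.8 kcal/mol. For this class (449 counted steps), the shift has its median at -6.9 kcal/mol; -8.5 kcal/mol to -5.0 kcal/mol holds eight of ten; this step is among those counted and lies inside that span. For a further step of this class, the class's rule gives that step's reaction energy at ωB97M-V/def2-TZVP as the one at B3LYP-D3(BJ)/def2-SVP less 6.9 kcal/mol, usually to within 1.9 kcal/mol, that span's farthest reach from its median; such a margin covers the move from one level to the other and says nothing of the error left at the second. For this step the rule yields -55.0 kcal/mol less 6.9 kcal/mol, that is -61.9 kcal/mol; at ωB97M-V/def2-TZVP the calculation gives -61.8 kcal/mol; the two values lie 0.1 kcal/mol apart, inside the margin.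

How often such an estimate holds was counted on some computed cases of the class; for further cases it may hold less often.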